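`C[CH:4]=O.CC(C)(N)[CH:2]=[CH2:6]`

Which bonds must be made and broken at C2, C4, C6 and H4 in the step `C[CH:4]=O.CC(C)(N)[CH:2]=[CH2:6]>>CC(C)(N)[CH2:2][CH2:6][C:4](C)=O`, and how high is its barrier?

This step is classed by the bonds that change in it: a carbon-carbon bond forms, a carbon-hydrogen bond forms, a carbon-hydrogen bond breaks and a carbon-carbon double bond becomes a single bond; the other members are steps that start from two molecules, taken from a public data set and computed anew, that share this pattern. For the class it counts which bonds change and which of them share an atom, nothing else in the molecules; no member has more than 10 non-hydrogen atoms.

Acetaldehyde, `C[CH:4]=O`, is an aldehyde with C4 as its carbonyl carbon; C4 carries a methyl group, a doubly bonded oxygen and H4. The other molecule, `[CH2:6]=[CH:2]C(C)(C)N`, is a terminal alkene whose double bond joins C2 and C6. C6 is the methylene end of that bond and carries two hydrogens. C2 carries one hydrogen and is bonded to a saturated carbon, which bears two methyl groups and an amino group. The amino nitrogen has no bond to any of the reacting atoms.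

Between these molecules the C4-H4 bond breaks. The former H4 is bound to C2 through the new C2-H4 bond, C4 is bound to C6 through the new C6-C4 bond, and C2-C6 drops to a single bond. At the saddle point the reacting atoms C4, H4, C2 and C6 form a ring of four atoms. In the product, `C[C:4](=O)[CH2:6][CH2:2]C(C)(C)N`, a ketone, C4 bears the methyl group, the oxygen and C6; C2 now bears the former H4 beside its own hydrogen, and C2 and C6 are two methylene groups in a chain from the carbonyl carbon to the carbon with the amino group.

In this class two molecules meet at the saddle point; level, geometries and harmonic frequencies: B3LYP-D3(BJ)/def2-SVP; ideal gases, 298.15 K, 1 atm each; barriers count from the separated molecules. To the electronic barrier are added the changes in zero-point energy and thermal enthalpy and the entropy term, which is minus the temperature times the change in entropy. This step has an electronic barrier of 44.1 kcal/mol; in free energy it stands at 58.0 kcal/mol: a correction of +13.9 kcal/mol. The entropy term alone comes to +14.1 kcal/mol: at the saddle point two molecules move as one unit, and free motion has turned into vibration. In the 72 steps counted for this class the median correction is +12.5 kcal/mol, four in five from +10.0 kcal/mol to +14.5 kcal/mol; this step's correction lies inside that range. The rule to carry over: electronic barrier plus 12.5 kcal/mol gives the barrier in free energy, within 2.5 kcal/mol for at least four in five counted steps. On this step the rule predicts 56.6 kcal/mol, the calculation finds 58.0 kcal/mol, 1.4 kcal/mol away, inside the margin.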